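Bonds to make and break, read off `O=[C:5]1[CH:1]=[C:2](c2ccccc2F)[C@H:3]1Cl>>O=[C:5]=[CH:1]/[C:2](c1ccccc1F)=[CH:3]\Cl`: none to make, one to break, C5-C3. On the left, C5, C1, C2 and C3 are the four atoms of a ring. C5 carries the carbonyl oxygen, C2 carries the fluorophenyl group and C3 carries the chlorine. On the right the four-membered ring is gone and those four carbons lie in an open chain. C5-C1 rises to a double bond, C2-C3 rises to a double bond, and C1-C2 drops to a single bond.

As drawn, from left to right, this step is an electrocyclic ring opening of a cyclobutenone to a vinylketene.

A chemist planning to use this opening wants a number for its barrier, and a number from a calculation is always a number at some level. The saddle point and the minima on both sides were optimised at B3LYP-D3(BJ)/def2-SVP, and every other level here is a single point on those structures. How high is the barrier at the level of the geometry? How much does the number shift when the same structures go to another level?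

Before any energy, one convention: unless something else is named, barriers are counted from the reactant at its lowest located minimum and given in electronic energy, in the gas phase, at B3LYP-D3(BJ)/def2-SVP.

The shifts come ahead of the barriers themselves, one level at a time, each counted from the geometry's own level. Set against B3LYP-D3(BJ)/def2-SVP, B3LYP/6-31G(d)//B3LYP-D3(BJ)/def2-SVP moves the barrier, counted from the reactant at its lowest located minimum, by 0.5 kcal/mol: the two values count as about the same; both barriers are in electronic energy in the gas phase. Next in line, set against B3LYP-D3(BJ)/def2-SVP, PBE0-D3(BJ)/def2-SVP//B3LYP-D3(BJ)/def2-SVP raises the barrier, counted from the reactant at its lowest located minimum, by 2.8 kcal/mol; both barriers are in electronic energy in the gas phase. One basis set further on, set against B3LYP-D3(BJ)/def2-SVP, PBE0-D3(BJ)/def2-TZVP//B3LYP-D3(BJ)/def2-SVP raises the barrier, counted from the reactant at its lowest located minimum, by 1.2 kcal/mol; both barriers are in electronic energy in the gas phase. The last of the four is a different name again: set against B3LYP-D3(BJ)/def2-SVP, ωB97X-D/6-311+G(d,p)//B3LYP-D3(BJ)/def2-SVP raises the barrier, counted from the reactant at its lowest located minimum, by 3.7 kcal/mol; both barriers are in electronic energy in the gas phase.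

Now the barriers themselves, with the geometry's own level at the head and the others in the same order.

Level after level on the same structures (the saddle point and the minima on both sides, from B3LYP-D3(BJ)/def2-SVP), the barrier in electronic energy above the reactant at its lowest located minimum in the gas phase reads 34.9 kcal/mol at B3LYP-D3(BJ)/def2-SVP, 35.4 kcal/mol at B3LYP/6-31G(d), 37.7 kcal/mol at PBE0-D3(BJ)/def2-SVP, 36.1 kcal/mol at PBE0-D3(BJ)/def2-TZVP and 38.6 kcal/mol at ωB97X-D/6-311+G(d,p).

A chemist also wants the energy gap between the two ends of the step beside any barrier, so the same walk through the levels comes once more. The walk starts from a reaction energy that comes to 0.6 kcal/mol in electronic energy between the reactant and the product, each at its lowest located minimum at B3LYP-D3(BJ)/def2-SVP in the gas phase. Next stands a reaction energy that comes to 3.5 kcal/mol in electronic energy between the reactant and the product, each at its lowest located minimum at B3LYP/6-31G(d)//B3LYP-D3(BJ)/def2-SVP in the gas phase. Then comes a reaction energy that comes to 4.5 kcal/mol in electronic energy between the reactant and the product, each at its lowest located minimum at PBE0-D3(BJ)/def2-SVP//B3LYP-D3(BJ)/def2-SVP in the gas phase, and beside it stands a reaction energy that comes to 3.0 kcal/mol in electronic energy between the reactant and the product, each at its lowest located minimum at PBE0-D3(BJ)/def2-TZVP//B3LYP-D3(BJ)/def2-SVP in the gas phase. The walk ends with a reaction energy that comes to 3.8 kcal/mol in electronic energy between the reactant and the product, each at its lowest located minimum at ωB97X-D/6-311+G(d,p)//B3LYP-D3(BJ)/def2-SVP in the gas phase.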